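The forecaster could see the two reactants, `C[C:6]#[N:9]` and `C=[N:3][CH:7]=C`, the product `C=[N:3]/[C:6](C)=[N:9]\[CH:7]=C`, and the list of bonds that change. It could see no geometry of the saddle point and no energy. Anyone can read the bookkeeping off the drawings. The nitrile carbon is C6 and it carries a methyl group; the nitrile nitrogen is N9. In the other reactant N3 is the imine nitrogen, and it is singly bonded to C7, a carbon of the vinyl group. Between the reactants and the product C6-N3 forms, N9-C7 forms and C7-N3 breaks. The nitrile unit stands between N3 and C7 in the product, and the four reacting atoms make a ring of four at the transition state.

From these drawings the forecaster reasoned toward the two new bonds one by one. It thought that the lone pair on N3 would attack C6 with ease, since it pictured that carbon as polarised positive and the methyl group as no real obstacle. The C6-N3 contact should therefore look like a stretched single bond at the transition state. The forecaster judged the hand-over of C7 to N9 to be the hard part. It argued that C7 is an unsaturated carbon whose bond to N3 would be strengthened by the neighbouring double bond. It reasoned further that N9 would become a nucleophile only as the nitrile bends. The N9-C7 contact was thus expected to be the longer of the two new bonds.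

For the height of the barrier the forecaster thought of poor orbital overlap in a small ring and of the cost of bending the nitrile, and it expected a large value on that account. It expected an energy release to pull the transition state toward the reactant side, but it concluded from the uneven geometry that the transition state would be central.

Now to the geometry of the saddle point. The calculation gives lengths of 1.46 Å for C6-N3 and 1.83 Å for N9-C7 and 1.64 Å for C7-N3 at the transition state. For what the bond orders mean, the bond orders are of Wiberg's kind, in the IAO basis and the charges are IAO charges, at B3LYP-D3(BJ)/def2-SVP on the data set's geometries. In the four-membered ring the calculation finds C6-N3 with a bond order of 0.94 at the transition state, N9-C7 with a bond order of 0.55 and C7-N3 with a bond order of 0.71. The nitrile bond itself appears as C6-N9 with a bond order of 1.92. On how much of its change each new bond has made: C6-N3 has made 87% of its change in bond order, and N9-C7 has made 48% of its change in bond order. For the bond that breaks, C7-N3 has made 37% of its change in bond order. Over all of them, on average the three forming and breaking bonds stand at 57% of their change in bond order.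

The energies need a convention: the level is B3LYP-D3/TZVP in the gas phase and the energies are given in electronic energy, unless something else is named; a barrier is counted from the separate reactants, each as the data set optimised it on its own. Bond orders and charges are ours, at B3LYP-D3(BJ)/def2-SVP on the geometries of the RGD1 data set; the energies are that set's own, at B3LYP-D3/TZVP; the set assigned the saddle point to this reaction with a trained classifier, and it reports no path followed from it at a DFT level. The calculation gives a barrier in electronic energy at B3LYP-D3/TZVP in the gas phase (above the separate reactants, each as the data set optimised it on its own) that comes to 65.0 kcal/mol. For the balance of the two sides it gives a reaction energy in electronic energy at B3LYP-D3/TZVP in the gas phase (between the molecules of the two sides, each as the data set optimised it on its own) that comes to -3.9 kcal/mol. The way back has a 68.9 kcal/mol reverse barrier in electronic energy at B3LYP-D3/TZVP in the gas phase (above the product as the data set optimised it on its own).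

The verdicts come item by item. On the bond from the imine nitrogen to the nitrile carbon: the blind forecast of 1.72 Å for C6-N3 at the transition state is 0.26 Å longer than the calculated value. On the bond from the nitrile nitrogen to the vinyl carbon: the forecast of 2.05 Å for N9-C7 is 0.22 Å longer than the calculated value. On the look of the transition state: the blind forecast that the transition state would be central holds: this is a central transition state. On the barrier: the blind forecast of 38.0 kcal/mol for the barrier in electronic energy at B3LYP-D3/TZVP in the gas phase (above the separate reactants, each as the data set optimised it on its own) lies 27.0 kcal/mol under the calculated value.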